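I start with what is drawn. The tert-butyl member runs `C[N+:9](=[CH2:3])[CH2-:6].CC(C)(C)C[C:5]#[CH:1]>>CC(C)(C)C[C:5]1=[CH:1][CH2:3][N:9](C)[CH2:6]1`. On the left stands `[CH2:3]=[N+:9]([CH2-:6])C`. N9 carries a methyl group and the two carbon ends, C3 and C6, and those two ends bear only hydrogen. The partner is `[CH:1]#[C:5]CC(C)(C)C`. C1 is the terminal alkyne carbon and bears a hydrogen. C5 is the internal alkyne carbon and bears a methylene. Two bonds form: C3-C1 and C6-C5. So a ring of five atoms closes, holding N9, C3, C1, C5 and C6. In `C[N:9]1[CH2:3][CH:1]=[C:5](CC(C)(C)C)[CH2:6]1`, C1-C5 is drawn double, and C3-N9 has dropped from double to single.

Now the one change. The other member starts from `[CH:1]#[C:5]Cc1c(F)c(F)c(F)c(F)c1F`, with a pentafluorophenyl ring in place of the tert-butyl group. The first molecule stays as it was. The varied group sits on the methylene, one carbon removed from C5. It stands on no atom that gains a bond.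

What should that do? The forecaster reasoned that an electron-rich ylide would answer mainly to the height of the alkyne's empty orbital. It reasoned that the methylene would insulate the group from the triple bond, leaving only an inductive effect. The pentafluorophenyl ring should lower that orbital a little, and the tert-butyl group should raise it slightly. The forecaster expected a weak through-space attraction between the ring and the ylide as well. It concluded that the pentafluorophenyl member would have the lower barrier. It judged that the relay through a methylene should keep the gap in check.

What follows is electronic energy at ωB97M-V/def2-TZVP on geometries from B3LYP-D3(BJ)/def2-SVP in the gas phase, with each barrier counted from the separated molecules, wherever nothing else is named. On the ranking of the two members: the blind forecast that the pentafluorophenyl member would have the lower barrier holds: the barrier in electronic energy above the separated molecules at ωB97M-V/def2-TZVP//B3LYP-D3(BJ)/def2-SVP in the gas phase for the pentafluorophenyl member, -1.6 kcal/mol, is lower than that for the tert-butyl member, 0.8 kcal/mol. As for the size of the gap, the blind forecast of 2.0 kcal/mol for the gap by which the pentafluorophenyl member would lie below the other, both barriers taken in electronic energy above the separated molecules at ωB97M-V/def2-TZVP//B3LYP-D3(BJ)/def2-SVP in the gas phase, came out 0.4 kcal/mol too small, which counts as a hit. For the swap itself, the barrier in electronic energy above the separated molecules at ωB97M-V/def2-TZVP//B3LYP-D3(BJ)/def2-SVP in the gas phase of the tert-butyl member lies 2.4 kcal/mol above that of the pentafluorophenyl member.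

I turn to the transition states. The methylene that carries the group stands on C5. The bond to ask about is C6-C5, then C3-C1 at the terminal carbon. Bond orders are Wiberg bond orders in the IAO basis, at B3LYP-D3(BJ)/def2-SVP. I take the tert-butyl member and fix its picture: C3-C1 and C6-C5 are about equally far along at the transition state of the tert-butyl member. The pentafluorophenyl member comes next: at the transition state of the pentafluorophenyl member, C3-C1 and C6-C5 are about equally far along. Now I set the pair side by side: the two members are about the same in the mean share of their change in bond order that the two forming bonds have made, the share of its change in bond order that C3-C1 has made, the share of its change in bond order that C6-C5 has made and the synchronicity, all at the transition state. I place the saddle point on the path: the transition state is early in both members.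

Where does the step end? The reaction energy in electronic energy between the separate, relaxed molecules of the two sides at ωB97M-V/def2-TZVP//B3LYP-D3(BJ)/def2-SVP in the gas phase for the tert-butyl member, -84.7 kcal/mol, is higher than that for the pentafluorophenyl member, -89.4 kcal/mol.

One more check on the barriers. The barrier in electronic energy above the separated molecules at B3LYP-D3(BJ)/def2-SVP in the gas phase for the pentafluorophenyl member, -3.9 kcal/mol, is lower than that for the tert-butyl member, -1.6 kcal/mol.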